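What the forecaster had before it in this case was limited. It saw the structures of the two reacting molecules and of the product, the bonds that change, the level, the medium and the question asked. Every number of the calculation stayed hidden from it.

The reaction as drawn is `CC[C:4]#[N+:1][CH2-:9].C[C:6]#[C:5]c1ccccc1Cl>>CC[C:4]1=[N:1][CH2:9][C:6](C)=[C:5]1c1ccccc1Cl`. As drawn, from left to right, this step is a 1,3-dipolar cycloaddition of a nitrile ylide to an alkyne. Partner A is `[CH2-:9][N+:1]#[C:4]CC`, which bears N1, C4 and C9, and partner B is `C[C:6]#[C:5]c1ccccc1Cl`, which bears C5 and C6.

In partner A, N1 stands between C4 and C9. C4 carries an ethyl group, C9 is a methylene end with a formal negative charge, and N1 bears the formal positive charge. In partner B, C6 carries a methyl group, and C5 carries a phenyl ring with a chlorine on the carbon next to the point of attachment. C5 and C6 are joined by a triple bond in partner B and by a double bond in the product, and N1-C4 likewise goes from a triple bond in partner A to a double bond in the product. The product as drawn contains a five-membered ring with one nitrogen atom in it. Two bonds form, C4-C5 and C9-C6.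

The forecaster judged the nitrile ylide to be high in energy and strongly donating. It reasoned that such a dipole should engage even an alkyne that bears only a methyl group and a chlorinated phenyl ring. From there it inferred a figure for the barrier above the weakly bound complex. The forecaster expected a strongly exothermic step because pi bonds of both partners should be traded for two new sigma bonds. The saddle point should then sit early, with both forming bonds still long. The forecaster argued that C9 should be the leading end and should attack C6. It reasoned that the charge pushed onto C5 during that attack should spread into the chlorophenyl ring. It reasoned that approach at C6 should keep the dipole away from the ortho-chlorinated aryl group. C4-C5 should therefore lag and stay the longer of the two forming bonds, and C9-C6 should be the shorter one.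

The calculation locates a saddle point with a single imaginary frequency of 309i cm-1, and the path has a single stage. The optimised structure has a C4-C5 distance of 2.49 Å at the transition state. The forecast of 2.50 Å for C4-C5 is 0.01 Å longer than the calculated value and counts as a hit. For the other forming bond it has a C9-C6 distance of 2.46 Å. The forecast of 2.20 Å for C9-C6 is 0.26 Å shorter than the calculated value. The closed ring has a C4-C5 distance of 1.49 Å at the product end of the path and a C9-C6 distance of 1.51 Å.

How far have these bonds come at the saddle point? Charges are IAO charges and bond orders are Wiberg bond orders in the IAO basis, at B3LYP-D3(BJ)/def2-SVP. The saddle point carries a C4-C5 bond order of 0.16 at the transition state and a C9-C6 bond order of 0.22. Within the partners the same structure has a C5-C6 bond order of 2.52 and a C9-N1 bond order of 1.42. Measured along the path, C4-C5 stands at 15% of its change in bond order, while C9-C6 stands at 21% of its change in bond order. The two forming bonds have made 18% of their change in bond order on average. The structure has a synchronicity of 0.83 at the transition state. As to its position on the path, the blind forecast that the transition state would be early holds: the transition state is early.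

The frontier orbitals and the flow of charge come next. Partner A has the HOMO of partner A at -5.3 eV at B3LYP-D3(BJ)/def2-SVP and the LUMO of partner A at -0.1 eV at B3LYP-D3(BJ)/def2-SVP. Partner B has the HOMO of partner B at -6.3 eV at B3LYP-D3(BJ)/def2-SVP and the LUMO of partner B at -1.1 eV at B3LYP-D3(BJ)/def2-SVP. The gap from the HOMO of partner A to the LUMO of partner B at B3LYP-D3(BJ)/def2-SVP, 4.2 eV, is smaller than the gap from the HOMO of partner B to the LUMO of partner A at B3LYP-D3(BJ)/def2-SVP, 6.2 eV. Partner A has given up 0.15 e of charge at the transition state, and partner B has taken up 0.15 e of charge at the transition state.

The energies remain. Unless something else is named, barriers are counted from the complex of the two partners and given in electronic energy, in the gas phase, at ωB97M-V/def2-TZVP//B3LYP-D3(BJ)/def2-SVP. The step as a whole comes with a reaction energy that comes to -89.4 kcal/mol in electronic energy between the minima at the two ends of the path at ωB97M-V/def2-TZVP//B3LYP-D3(BJ)/def2-SVP in the gas phase. The electronic distortion energy of partner A at B3LYP-D3(BJ)/def2-SVP in the gas phase, 10.7 kcal/mol, is larger than that of partner B, 7.4 kcal/mol. Against this cost stands an electronic interaction energy of -14.4 kcal/mol between the two distorted partners at the transition state at B3LYP-D3(BJ)/def2-SVP in the gas phase. The 10.7 kcal/mol of electronic energy to distort partner A, the 7.4 kcal/mol of electronic energy to distort partner B and the electronic interaction energy of -14.4 kcal/mol between them add up to the barrier of 3.7 kcal/mol in electronic energy above the separated molecules at B3LYP-D3(BJ)/def2-SVP in the gas phase. For the climb from the complex, the calculation arrives at a barrier that comes to 13.6 kcal/mol in electronic energy above the complex of the two partners at ωB97M-V/def2-TZVP//B3LYP-D3(BJ)/def2-SVP in the gas phase. The blind forecast of 13.0 kcal/mol for the barrier in electronic energy above the complex of the two partners at ωB97M-V/def2-TZVP//B3LYP-D3(BJ)/def2-SVP in the gas phase lies 0.6 kcal/mol under the calculated value and counts as a hit.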